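Reading `[CH2:3]=[O+:2][O-:8].CN(C)C(=O)[CH:1]=[CH2:9]>>CN(C)C(=O)[C@@H:1]1[CH2:3][O:2][O:8][CH2:9]1`, a chemist has C3-C1 and O8-C9 to make, while C3-O2 and C1-C9 each drop to a single bond. As drawn, from left to right, this step is a 1,3-dipolar cycloaddition of a carbonyl oxide to an alkene. The left side holds two molecules, and every atom of both ends up in the one molecule on the right. The carbonyl oxide `[CH2:3]=[O+:2][O-:8]` is a chain of three atoms: C3, a methylene end, is double-bonded to O2, and O2 is singly bonded to O8. O2 carries the formal plus charge and O8 the formal minus charge. The alkene `[CH2:9]=[CH:1]C(=O)N(C)C` has its double bond between C9, a methylene end, and C1, which bears one hydrogen and the dimethylamide group, attached through the carbonyl carbon of that group. The product `CN(C)C(=O)[CH:1]1[CH2:3][O:2][O:8][CH2:9]1` is a saturated five-membered ring with two neighbouring oxygens, a dimethylamide group on one ring carbon and no formal charges. In that product, C1 is bonded to the methylene carbons C3 and C9, C3 carries O2, and C9 carries O8. Electronic energies in the gas phase are used throughout; reaction energies are differences between the separate, relaxed molecules of the two sides; the two levels differ in how the energy is computed, not in the structures: the geometries are those of B3LYP-D3(BJ)/def2-SVP. At B3LYP-D3(BJ)/def2-SVP this step's reaction energy is -66.8 kcal/mol; at B3LYP-D3(BJ)/def2-TZVP it is -60.1 kcal/mol; the shift is +6.7 kcal/mol. Among the 241 steps counted for this class, the shift has a median of +7.1 kcal/mol, eight of ten from +6.5 kcal/mol to +8.1 kcal/mol; among those counted, this step lies inside that span. With a further step of this class in hand, the estimate of the reaction energy at B3LYP-D3(BJ)/def2-TZVP is the value at B3LYP-D3(BJ)/def2-SVP plus 7.1 kcal/mol, with a margin of 1.0 kcal/mol (how far that span reaches from its median); the margin is on the shift between the two levels alone, not on how accurate either level is. For this step the rule yields -66.8 kcal/mol plus 7.1 kcal/mol, that is -59.7 kcal/mol; the value computed at B3LYP-D3(BJ)/def2-TZVP is -60.1 kcal/mol, a gap of 0.4 kcal/mol, inside the margin. For steps of this kind the more reliable ωB97M-V/def2-TZVP puts the reaction energy about 11 kcal/mol lower than B3LYP-D3(BJ)/def2-TZVP does, which would make it about -71 kcal/mol for this step.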